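The alcohol `COC[CH2:7][OH:5]` carries its hydroxyl oxygen O5 on C7, and C7 also holds the hydrogen H7 and a carbon arm that ends in a methoxy group. The imine `[CH2:9]=[N:3]c1cccc(C#N)c1` has a methylene end, C9, double-bonded to N3, and N3 stands on a benzene ring that bears a cyano group in the meta position. The change as drawn is `COC[CH2:7][OH:5].N#Cc1cccc([N:3]=[CH2:9])c1>>COC[CH:7]=[O:5].N#Cc1cccc([NH:3][CH3:9])c1`.

As drawn, from left to right, this step is an uncatalysed transfer of two hydrogens from an alcohol to an imine.

H5 leaves O5 and H7 leaves C7, which means that O5-H5 and H7-C7 break. H5-N3 and H7-C9 form. C7-O5 rises to a double bond, and C9-N3 drops to a single bond.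

How high is the saddle point of this transfer? And does its height stay one number when the kind of energy or the starting point of the count changes?

What follows is electronic energy at ωB97M-V/def2-TZVP on geometries from B3LYP-D3(BJ)/def2-SVP in the gas phase, with each barrier counted from the separated molecules, wherever nothing else is named. The transfer has a barrier that comes to 28.7 kcal/mol above the separated molecules, in electronic energy at ωB97M-V/def2-TZVP//B3LYP-D3(BJ)/def2-SVP in the gas phase.

What does zero-point energy do to this height? The calculation places a barrier that comes to 26.2 kcal/mol above the separated molecules, in electronic energy with zero-point energy at ωB97M-V/def2-TZVP//B3LYP-D3(BJ)/def2-SVP in the gas phase.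

And enthalpy? Next comes a barrier that comes to 25.6 kcal/mol above the separated molecules, in enthalpy at ωB97M-V/def2-TZVP//B3LYP-D3(BJ)/def2-SVP in the gas phase.

How high is the saddle point in free energy? The step has a barrier that comes to 38.3 kcal/mol above the separated molecules, in free energy (harmonic, 1 atm) at ωB97M-V/def2-TZVP//B3LYP-D3(BJ)/def2-SVP in the gas phase.

The treatment of low modes after Grimme gives each vibration an entropy between that of a harmonic oscillator and that of a free rotor, nearer the rotor the softer the vibration, and keeps zero-point energy and enthalpy harmonic. With this treatment the step shows a barrier that comes to 39.7 kcal/mol above the separated molecules, in free energy (low modes after Grimme, 1 atm) at ωB97M-V/def2-TZVP//B3LYP-D3(BJ)/def2-SVP in the gas phase.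

What does the standard state change? The harmonic treatment now brings a barrier that comes to 36.4 kcal/mol above the separated molecules, in free energy (harmonic, 1 M) at ωB97M-V/def2-TZVP//B3LYP-D3(BJ)/def2-SVP in the gas phase. The low-mode treatment brings a barrier that comes to 37.8 kcal/mol above the separated molecules, in free energy (low modes after Grimme, 1 M) at ωB97M-V/def2-TZVP//B3LYP-D3(BJ)/def2-SVP in the gas phase.

From where is the height counted? Up to here the zero has been the separated molecules. The alcohol and the imine also form a complex, and that minimum offers a second zero. The saddle point then stands at a barrier that comes to 33.0 kcal/mol above the complex of the two partners, in electronic energy at ωB97M-V/def2-TZVP//B3LYP-D3(BJ)/def2-SVP in the gas phase. The same zero also carries a barrier that comes to 31.8 kcal/mol above the complex of the two partners, in free energy (harmonic, 1 M) at ωB97M-V/def2-TZVP//B3LYP-D3(BJ)/def2-SVP in the gas phase.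

How far apart do the two zeros lie? Counted from the complex of the two partners the barrier in electronic energy at B3LYP-D3(BJ)/def2-SVP in the gas phase is 8.8 kcal/mol higher than counted from the separated molecules. One caution: in a basis of this size each partner borrows the other's basis functions once the two are close, which lowers the complex and the transition state by a few kcal/mol against the separated molecules (basis-set superposition).

Where does the step lead? It leads to `COCC=O` and `CNc1cccc(C#N)c1`. The path has a reaction energy of -12.8 kcal/mol between the minima at the two ends of the path, in electronic energy at B3LYP-D3(BJ)/def2-SVP in the gas phase. The step shows a reaction energy of -12.3 kcal/mol between the minima at the two ends of the path, in electronic energy at ωB97M-V/def2-TZVP//B3LYP-D3(BJ)/def2-SVP in the gas phase.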